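`O=[C:9]=[CH:5]Cl.CC(C)[C:7](C)=[C:3]=O`

On C5 of `O=[C:9]=[CH:5]Cl` sit a chlorine atom and a hydrogen atom, and C5 stands next to C9, the ketene carbon that bears the oxygen. On C7 of `CC(C)[C:7](C)=[C:3]=O` sit a methyl group and an isopropyl group, and C7 stands next to C3, the ketene carbon that bears the oxygen of this molecule. Drawn as one equation, the step is `O=[C:9]=[CH:5]Cl.CC(C)[C:7](C)=[C:3]=O>>CC(C)[C@@:7]1(C)[C:9](=O)[C@@H:5](Cl)[C:3]1=O`. The step drawn here, read from left to right, is a [2+2] cycloaddition of two ketenes to a cyclobutane-1,3-dione.

Both molecules are open chains with no formal charge on any atom. Each holds two cumulated double bonds: a carbon-carbon double bond and a carbon-oxygen double bond that share the inner carbon. C9 and C3 are those inner carbons, and neither carries a substituent beyond its oxygen. The isopropyl group joins C7 through its methine carbon, which carries two methyl groups of its own, and C7 holds no hydrogen.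

Two bonds form, and each joins a carbon of one ketene to a carbon of the other. C5-C3 forms between the chlorine-bearing carbon and the oxygen-bearing carbon of the dialkyl ketene. C9-C7 forms between the oxygen-bearing carbon of the chlorinated ketene and the carbon that holds the methyl and isopropyl groups. The pairing is crosswise: C5 and C7 remain unbonded to each other, as do C9 and C3. No bond breaks as drawn. C5-C9 drops to a single bond, and C7-C3 drops to a single bond. Both carbon-oxygen double bonds appear unchanged on the product side.

The product `CC(C)[C@:7]1(C)[C:3](=O)[C@H:5](Cl)[C:9]1=O` holds a new four-membered carbon ring in the sequence C5, C9, C7, C3, with C9 and C3 as its two carbonyl carbons. C5 now bears its chlorine and hydrogen between those carbonyl carbons, C7 bears its methyl and isopropyl groups between the same two, and the drawing specifies the configuration at both.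

In this class two molecules meet at the saddle point; level, geometries and harmonic frequencies: B3LYP-D3(BJ)/def2-SVP; ideal gases, 298.15 K, 1 atm each; barriers count from the separated molecules. A Gibbs free energy of activation adds to the electronic barrier the changes in zero-point energy, thermal enthalpy and, times minus the temperature, entropy. In electronic energy 17.5 kcal/mol, in free energy 30.5 kcal/mol: this reaction's correction comes to +13.0 kcal/mol. Two molecules become one unit at the saddle point, so free motion turns into vibration: the entropy term alone comes to +12.8 kcal/mol. In the 99 reactions counted for this class the median correction is +13.8 kcal/mol, four in five from +12.9 kcal/mol to +14.7 kcal/mol; here it lies inside that range. For a further reaction of the class: its electronic barrier plus 13.8 kcal/mol, margin 0.9 kcal/mol: enough in at least four of five counted reactions. This reaction's own sum, 31.3 kcal/mol, misses the computed 30.5 kcal/mol by 0.8 kcal/mol: inside the margin.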